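`CC(=O)c1cc[c:3](-[c:9]2[n:4][o:7][c:5](=O)[o:8]2)o1`

C3 is a furan carbon next to the furan oxygen, and the group on it is a five-membered dioxazolone ring, attached through C9. The other carbon next to the furan oxygen bears an acetyl group. Drawn with labels, the step is `CC(=O)c1cc[c:3](-[c:9]2[n:4][o:7][c:5](=O)[o:8]2)o1>>CC(=O)c1cc[c:3]([N:4]=[C:9]=[O:8])o1.O=[C:5]=[O:7]`. The step drawn here, read from left to right, is a loss of carbon dioxide from a dioxazolone to an isocyanate (the Lossen type).

Notes to self, reactant atom by atom. Going round the dioxazolone ring: C9, N4, O7, C5, O8, and back to C9. C9 has three neighbours: C3 outside the ring, N4 by a double bond, and O8 by a single bond. N4 carries no substituent, just C9 and O7. O7 bridges N4 and C5. C5 is the ring's carbonyl carbon, with a doubly bonded oxygen outside the ring and single bonds to O7 and O8. O8 bridges C5 and C9.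

Now the changes. Three bonds break and one forms. C3-C9, the link between furan and dioxazolone, breaks. N4-O7 and C5-O8 are ring bonds, and both break, opening the ring. The new bond is C3-N4, between the furan carbon and the ring nitrogen. C9-O8 rises to a double bond, and O7-C5 rises to a double bond.

New in the products: C3 now bears nitrogen in place of carbon, as an isocyanate group running N4, C9, O8. C5 leaves with O7 and its carbonyl oxygen as a separate carbon dioxide molecule. The acetyl group stays where it was drawn.

Counted from the reactant at its lowest located minimum: electronic energies, gas phase, geometries from B3LYP-D3(BJ)/def2-SVP throughout. -0.2 kcal/mol: by so much this step's barrier moves from B3LYP/def2-SVP, 41.0 kcal/mol, to B3LYP-D3(BJ)/def2-SVP, 40.8 kcal/mol. The 132 steps of its class computed alike show -0.3 kcal/mol in the median for that change, eight of ten between -0.5 kcal/mol and -0.1 kcal/mol: this step lies inside that span. A next step of this class computed alike: its barrier at B3LYP/def2-SVP plus the class's median, give or take 0.2 kcal/mol, is what to expect at B3LYP-D3(BJ)/def2-SVP: it held in eight of ten or more of these steps. Tried on this step: 40.7 kcal/mol expected, 40.8 kcal/mol found at B3LYP-D3(BJ)/def2-SVP: off by 0.1 kcal/mol, inside the allowance.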